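`C[N+:3]([B-:7](F)(F)[CH2:4][C:1](c1cc(F)cc(F)c1)=[CH2:6])=[CH2:9]`

How can one step have several barriers, and which number do I quote for this one?

Look at the ring of six atoms in which the bonds change, running C9, N3, B7, C4, C1, C6, and here is the step as drawn: `C[N+:3]([B-:7](F)(F)[CH2:4][C:1](c1cc(F)cc(F)c1)=[CH2:6])=[CH2:9]>>C[N:3]([B:7](F)F)[CH2:9][CH2:6][C:1](c1cc(F)cc(F)c1)=[CH2:4]`. On the left, B7 carries two fluorines and a formal negative charge, and it is bonded to N3 and to C4. N3 carries a methyl group and a formal positive charge, and it is double-bonded to the methylene end C9. From C4 the chain runs to C1, which bears the phenyl ring with its two fluorines and is double-bonded to the methylene end C6. The open end of the ring lies between C6 and C9. Reading across to the right, C6-C9 forms and C4-B7 breaks. C1-C4 rises to a double bond, while C6-C1 and N3-C9 each drop to a single bond. As drawn, from left to right, this step is a transfer of the allyl group from boron to the imine carbon within the adduct of an allylborane with an imine, over a ring of six, giving an aminoborane. In the calculation, the six ring atoms at the saddle point lie roughly as in the boat form of cyclohexane.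

Now your question. A barrier is a difference between two energies, and a number for it only means something once its terms are named. How high does this saddle point lie above the reactant? Does that number stay put when the level of theory changes? What happens once a continuum surrounds the molecule?

We need a convention: energies are given in electronic energy at ωB97M-V/def2-TZVP//B3LYP-D3(BJ)/def2-SVP in the gas phase and a barrier is counted from the reactant at its lowest located minimum, unless something else is named. On that footing, the saddle point stands at a 17.5 kcal/mol barrier above the reactant at its lowest located minimum, in electronic energy at ωB97M-V/def2-TZVP//B3LYP-D3(BJ)/def2-SVP in the gas phase.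

Next, keep the structures and change only the method. Side by side, with the saddle point and the minima on both sides kept as optimised at B3LYP-D3(BJ)/def2-SVP, the barrier in electronic energy above the reactant at its lowest located minimum in the gas phase comes to 12.7 kcal/mol at B3LYP-D3(BJ)/def2-SVP, 14.2 kcal/mol at B3LYP-D3(BJ)/def2-TZVP, 16.9 kcal/mol at M06-2X/6-311+G(d,p), 11.8 kcal/mol at PBE0-D3(BJ)/def2-TZVP and 17.5 kcal/mol at ωB97M-V/def2-TZVP. Take the level of the geometries as the reference. Going from B3LYP-D3(BJ)/def2-SVP to B3LYP-D3(BJ)/def2-TZVP//B3LYP-D3(BJ)/def2-SVP, in electronic energy in the gas phase, raises the barrier, counted from the reactant at its lowest located minimum, by 1.5 kcal/mol. Next along, going from B3LYP-D3(BJ)/def2-SVP to M06-2X/6-311+G(d,p)//B3LYP-D3(BJ)/def2-SVP, in electronic energy in the gas phase, raises the barrier, counted from the reactant at its lowest located minimum, by 4.2 kcal/mol. In the remaining comparison, going from B3LYP-D3(BJ)/def2-SVP to PBE0-D3(BJ)/def2-TZVP//B3LYP-D3(BJ)/def2-SVP, in electronic energy in the gas phase, moves the barrier, counted from the reactant at its lowest located minimum, by 0.9 kcal/mol: the two values count as about the same.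

Now for the surroundings, with two continuum models for each of two solvents. Here, the barrier, counted from the reactant at its lowest located minimum, rises by 3.3 kcal/mol on the way from the gas phase into a conductor-like polarizable continuum model of acetonitrile, at B3LYP-D3(BJ)/def2-SVP, in electronic energy. With the other model, the barrier, counted from the reactant at its lowest located minimum, rises by 3.5 kcal/mol on the way from the gas phase into the SMD (solvation model based on density) continuum model of acetonitrile, at B3LYP-D3(BJ)/def2-SVP, in electronic energy. The second solvent comes next, and the barrier, counted from the reactant at its lowest located minimum, rises by 1.9 kcal/mol on the way from the gas phase into a conductor-like polarizable continuum model of toluene, at B3LYP-D3(BJ)/def2-SVP, in electronic energy. With its other model, the barrier, counted from the reactant at its lowest located minimum, rises by 1.5 kcal/mol on the way from the gas phase into the SMD (solvation model based on density) continuum model of toluene, at B3LYP-D3(BJ)/def2-SVP, in electronic energy.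

That leaves the destination, `[CH2:4]=[C:1]([CH2:6][CH2:9][N:3](C)[B:7](F)F)c1cc(F)cc(F)c1`, where C9 is bonded to C6 and the boron no longer holds the allyl group. The step has a reaction energy of -25.5 kcal/mol between the minima at the two ends of the path, in electronic energy at ωB97M-V/def2-TZVP//B3LYP-D3(BJ)/def2-SVP in the gas phase. It also has a reaction energy of -25.5 kcal/mol between the minima at the two ends of the path, in electronic energy at B3LYP-D3(BJ)/def2-SVP in the gas phase.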